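`F[C:9]F.C[C:3](C)=[CH:4]c1ccoc1`

What happens to the carbene addition when the 3-furyl group on C4 is replaced by a bromine atom?

Let us start with what stays the same. In both reactions the carbene `F[C]F` adds across the double bond of an alkene, and in each alkene C3 carries two methyl groups. Here is the 3-furyl reaction with its reacting atoms labelled: `F[C:9]F.C[C:3](C)=[CH:4]c1ccoc1>>C[C:3]1(C)[C:9](F)(F)[C@H:4]1c1ccoc1`. The bromo reaction is drawn the same way, with a bromine atom on C4. Two bonds form, C9-C3 and C9-C4, and C3-C4 drops to a single bond. The product is a cyclopropane with two fluorine atoms on one ring carbon.

The single change sits directly on a reacting atom: C4 is one of the two carbons that bond to C9. The alkene `CC(C)=Cc1ccoc1` has the 3-furyl ring there, and the alkene `CC(C)=CBr` has a bromine atom there.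

That leaves three questions open. What does the swap do to the barrier? Does it touch only the bond at C4, or also the bond at C3? And where does each step end?

Take the barrier. In what follows, barriers are counted from the separated molecules; unless something else is named they are given in electronic energy, in the gas phase, at ωB97M-V/def2-TZVP//B3LYP-D3(BJ)/def2-SVP. For this pair of alkenes, going from the 3-furyl member to the bromo member raises the barrier in electronic energy above the separated molecules at ωB97M-V/def2-TZVP//B3LYP-D3(BJ)/def2-SVP in the gas phase by 3.5 kcal/mol, from 6.6 kcal/mol to 10.1 kcal/mol.

Now look at each transition state, bond by bond. Throughout, bond orders are Wiberg bond orders in the IAO basis and charges are IAO charges, at B3LYP-D3(BJ)/def2-SVP.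

The group was changed on C4. The bond to ask about now is C9-C4. Setting the two saddle points side by side, C9-C4 at the transition state of the 3-furyl member, 2.52 Å, is longer than that bond at the transition state of the bromo member, 1.96 Å. At the other end of the double bond, on the carbon with the two methyl groups, stands C9-C3. For that bond, C9-C3 at the transition state of the 3-furyl member, 1.98 Å, is shorter than that bond at the transition state of the bromo member, 2.56 Å.

The two bonds can also be compared within one structure at a time. Here, C9-C3 at the transition state of the 3-furyl member, 1.98 Å, is shorter than C9-C4, 2.52 Å. For the other member, C9-C4 at the transition state of the bromo member, 1.96 Å, is shorter than C9-C3, 2.56 Å, and C9-C4 is further along than C9-C3 at the transition state of the bromo member. As for where each saddle point stands on its path, the transition state of the 3-furyl member is early, and the transition state of the bromo member is central.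

The atom carrying the change also has a charge to inspect. At that atom, the charge on C4 at the transition state of the 3-furyl member, -0.13 e, is more positive than that at the transition state of the bromo member, -0.17 e. For the other two reacting carbons, the two members are about the same in the charge on C9 and the charge on C3, all at the transition state.

The third question concerns the end of the step. Comparing the cyclopropanes with their starting molecules, the reaction energy in electronic energy between the separate, relaxed molecules of the two sides at ωB97M-V/def2-TZVP//B3LYP-D3(BJ)/def2-SVP in the gas phase for the 3-furyl member, -49.5 kcal/mol, is lower than that for the bromo member, -46.6 kcal/mol.

The geometry optimisation has energies of its own, and there the barrier in electronic energy above the separated molecules at B3LYP-D3(BJ)/def2-SVP in the gas phase for the 3-furyl member, -1.0 kcal/mol, is lower than that for the bromo member, 2.3 kcal/mol.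

Does the C9-C3 distance at the transition state go along with the barrier in this pair?

In this pair the lower barrier in electronic energy above the separated molecules at ωB97M-V/def2-TZVP//B3LYP-D3(BJ)/def2-SVP in the gas phase goes with the shorter C9-C3 distance at the transition state.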